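Question: for the step `O=C[CH2:7][C:3]([N:9]=[CH2:5])=[CH2:8]>>O=C[CH2:7][CH2:8][C-:3]=[N+:9]=[CH2:5]`, how far does the computed barrier differ between the levels applied to it?

Answer. The bonds come before anything else. C8-C7 forms and C3-C7 breaks. The methylene carbon C7, which carries the aldehyde group, leaves C3 and arrives on the neighbouring carbon C8. In the reactant `[CH2:5]=[N:9][C:3](=[CH2:8])[CH2:7]C=O`, C3 holds three partners: C7, the terminal methylene C8 by a double bond, and the nitrogen N9, which is itself doubly bonded to the methylene C5. In the product `[CH2:5]=[N+:9]=[C-:3][CH2:8][CH2:7]C=O`, C8 is a saturated link of the chain between C7 and C3. The bond C8-C3 drops to a single bond, and C3-N9 rises to a double bond. As drawn, C3 then bears a negative formal charge and N9 a positive one, and N9 stands between two double bonds. At the saddle point C7, C3 and C8 form a three-membered ring of reacting atoms, and changing bonds at N9 lie outside that ring.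

The saddle point and the minima on both sides of it were optimised at B3LYP-D3(BJ)/def2-SVP, and every other level is a single point on those geometries. Two things are open. What does going from the geometry's own level to each other level do to the barrier? And how high is the barrier at each of them?

An energy needs its convention before it can be read: energies are given in electronic energy at B3LYP-D3(BJ)/def2-SVP in the gas phase, unless something else is named, and a barrier is counted from the minimum at the reactant end of the path.

The shifts come next, one level after another. Leaving out the dispersion term while keeping the basis set is the opening change: in electronic energy in the gas phase, the change from B3LYP-D3(BJ)/def2-SVP to B3LYP/def2-SVP//B3LYP-D3(BJ)/def2-SVP moves the barrier, counted from the minimum at the reactant end of the path, by 0.4 kcal/mol, which counts as about the same. Next is the M06-2X level with its other basis set: in electronic energy in the gas phase, the change from B3LYP-D3(BJ)/def2-SVP to M06-2X/def2-TZVP//B3LYP-D3(BJ)/def2-SVP raises the barrier, counted from the minimum at the reactant end of the path, by 1.7 kcal/mol. The remaining level is treated likewise: in electronic energy in the gas phase, the change from B3LYP-D3(BJ)/def2-SVP to ωB97M-V/def2-TZVP//B3LYP-D3(BJ)/def2-SVP raises the barrier, counted from the minimum at the reactant end of the path, by 2.0 kcal/mol.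

Now the barriers themselves, in the same order of levels. For the migration of C7, the barrier in electronic energy above the minimum at the reactant end of the path in the gas phase, always with the saddle point and the minima on both sides as optimised at B3LYP-D3(BJ)/def2-SVP, comes to 74.2 kcal/mol at B3LYP-D3(BJ)/def2-SVP, 73.8 kcal/mol at B3LYP/def2-SVP, 76.0 kcal/mol at M06-2X/def2-TZVP and 76.2 kcal/mol at ωB97M-V/def2-TZVP.

The reaction energies close the answer, again level by level. The geometry's own level yields a 22.6 kcal/mol reaction energy in electronic energy between the minima at the two ends of the path at B3LYP-D3(BJ)/def2-SVP in the gas phase. The single point lacking the dispersion term has a 21.3 kcal/mol reaction energy in electronic energy between the minima at the two ends of the path at B3LYP/def2-SVP//B3LYP-D3(BJ)/def2-SVP in the gas phase. The third level in the order returns a 26.0 kcal/mol reaction energy in electronic energy between the minima at the two ends of the path at M06-2X/def2-TZVP//B3LYP-D3(BJ)/def2-SVP in the gas phase. For the final level the calculation finds a 27.6 kcal/mol reaction energy in electronic energy between the minima at the two ends of the path at ωB97M-V/def2-TZVP//B3LYP-D3(BJ)/def2-SVP in the gas phase.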